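Start with what the forecaster could see, and what it could not. It had the structures, the bonds that change, the level and the medium. It had no number from the calculation, and for the next few minutes you are in the same seat. Here is the reaction as drawn: `C/[N:1]=[N+:6](\C)[N-:8]c1cccc(F)c1.FC(F)(F)[C:9]#[CH:5]>>C[N:1]1[N:6](C)[N:8](c2cccc(F)c2)[CH:5]=[C:9]1C(F)(F)F`. The step drawn here, read from left to right, is a 1,3-dipolar cycloaddition of an azimine to an alkyne. Partner A is `C/[N:1]=[N+:6](\C)[N-:8]c1cccc(F)c1`, which bears N1, N6 and N8, and partner B is `[CH:5]#[C:9]C(F)(F)F`, which bears C5 and C9.

Read the drawing with me. In partner A the chain runs N1, N6, N8. N1 carries a methyl group, and N6 carries another methyl group and the formal positive charge. N8 carries the formal negative charge and an aryl ring with one fluorine on it. In partner B, C9 bears the trifluoromethyl group and C5 bears a hydrogen. Two new bonds form, N1-C9 and N8-C5, so a ring of five atoms closes: N1, N6, N8, C5 and C9. The triple bond between C9 and C5 is drawn as a double bond in that ring, and the double bond between N1 and N6 becomes a single bond.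

What can be reasoned from the drawing alone? The forecaster reasoned that the trifluoromethyl group polarised partner B and that C5 was the site most open to a nucleophile. It reasoned that the filled orbital of partner A would donate into the empty orbital of partner B. The forecaster argued that the largest coefficient of that filled orbital should lie on N8. The forecaster concluded that N8-C5 should form noticeably ahead of N1-C9 and that N1-C9 should stay the longer of the two at the saddle point. The forecaster pictured a structure still close to the separated partners, with the alkyne only beginning to bend. The transition state should therefore be early. The forecaster judged that the barrier would come mainly from lost translational and rotational freedom and from distorting partner A.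

Now turn to the calculation. The optimised saddle point has a single imaginary frequency of 375i cm-1, and the path runs in one stage. How long are the two forming bonds? Start with N8-C5: the structure has N8-C5 measuring 2.15 Å at the transition state, and the forecast of 2.15 Å for N8-C5 is exactly the calculated value and counts as a hit. The other new bond comes in with N1-C9 measuring 2.11 Å, and the forecast of 2.38 Å for N1-C9 is 0.27 Å longer than the calculated value. Side by side, N8-C5 at the transition state, 2.15 Å, is longer than N1-C9, 2.11 Å. The path ends with N1-C9 measuring 1.40 Å at the product end of the path and N8-C5 measuring 1.42 Å.

A word on terms before we go on: by bond order is meant the Wiberg bond order in the IAO basis, by charge the IAO charge, at B3LYP-D3(BJ)/def2-SVP. How far have these bonds come? The forming pair shows a bond order of 0.35 for N1-C9 at the transition state and a bond order of 0.33 for N8-C5. The bonds already present in the partners show a bond order of 1.31 for N1-N6, a bond order of 1.27 for N6-N8 and a bond order of 2.45 for C9-C5. N1-C9 stands at 32% of its change in bond order, and N8-C5 stands at 31% of its change in bond order. N1-C9 and N8-C5 are about equally far along at the transition state, and along the path N1-C9 and N8-C5 change together. N1-C9 makes up 44% of the stretching of the two forming bonds in the imaginary mode, and N8-C5 makes up 56% of the stretching of the two forming bonds in the imaginary mode. The two forming bonds have made 31% of their change in bond order on average at the transition state. The blind forecast that the transition state would be early holds: this is an early transition state.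

Where has the charge gone? Partner A has given up 0.11 e of charge at the transition state, and partner B has taken up 0.11 e of charge at the transition state.

Time for the energies. The level is ωB97M-V/def2-TZVP//B3LYP-D3(BJ)/def2-SVP in the gas phase and the energies are given in free energy (harmonic, 1 M), unless something else is named; a barrier is counted from the separated molecules. What do the frontier orbitals look like? The calculation places the HOMO of partner A at -5.6 eV at B3LYP-D3(BJ)/def2-SVP and the LUMO of partner B at -0.3 eV at B3LYP-D3(BJ)/def2-SVP. The gap from the HOMO of partner A to the LUMO of partner B at B3LYP-D3(BJ)/def2-SVP, 5.2 eV, is smaller than the gap from the HOMO of partner B to the LUMO of partner A at B3LYP-D3(BJ)/def2-SVP, 7.3 eV.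

What does it cost to bring the two partners into the shape of the saddle point? The electronic distortion energy of partner B at B3LYP-D3(BJ)/def2-SVP in the gas phase, 12.2 kcal/mol, is smaller than that of partner A, 13.9 kcal/mol. The 13.9 kcal/mol of electronic energy to distort partner A, the 12.2 kcal/mol of electronic energy to distort partner B and the electronic interaction energy of -19.3 kcal/mol between them add up to the barrier of 6.8 kcal/mol in electronic energy above the separated molecules at B3LYP-D3(BJ)/def2-SVP in the gas phase. And the continuum models? Going from the gas phase to the SMD (solvation model based on density) continuum model of acetonitrile at B3LYP-D3(BJ)/def2-SVP, in electronic energy, raises the barrier, counted from the separated molecules, by 1.6 kcal/mol. For the other solvent, going from the gas phase to the SMD (solvation model based on density) continuum model of toluene at B3LYP-D3(BJ)/def2-SVP, in electronic energy, moves the barrier, counted from the separated molecules, by 0.6 kcal/mol, which counts as about the same.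

Look now at the whole step: you get a reaction energy in free energy (harmonic, 1 M) between the separate, relaxed molecules of the two sides at ωB97M-V/def2-TZVP//B3LYP-D3(BJ)/def2-SVP in the gas phase that comes to -49.5 kcal/mol. How high is the barrier in free energy? Keeping the structures of the saddle point and of the minima on both sides as B3LYP-D3(BJ)/def2-SVP gave them, the barrier in free energy (harmonic, 1 M) above the separated molecules in the gas phase is 18.3 kcal/mol at B3LYP-D3(BJ)/def2-SVP, 20.1 kcal/mol at M06-2X/6-311+G(d,p), 22.6 kcal/mol at ωB97X-D/6-311+G(d,p), 25.2 kcal/mol at ωB97X-D/def2-TZVP and 21.9 kcal/mol at ωB97M-V/def2-TZVP. The blind forecast of 19.0 kcal/mol for the barrier in free energy (harmonic, 1 M) above the separated molecules at ωB97M-V/def2-TZVP//B3LYP-D3(BJ)/def2-SVP in the gas phase lies 2.9 kcal/mol under the calculated value.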